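`C1CC1[C:6]([CH:4]=[C:8]=[O:1])=[O:3].CO[C:5]#[CH:7]`

A cyclopropyl ring sits on the ketone carbon C6 of `[O:1]=[C:8]=[CH:4][C:6](=[O:3])C1CC1`, with O3 as its oxygen. Next to C6 stands C4, which carries one hydrogen and is double-bonded to the ketene carbon C8, and C8 bears O1. In `[CH:7]#[C:5]OC`, methoxyacetylene, a methoxy group sits on the alkyne carbon C5, and the other alkyne carbon, C7, carries one hydrogen. The reaction as drawn is `C1CC1[C:6]([CH:4]=[C:8]=[O:1])=[O:3].CO[C:5]#[CH:7]>>CO[c:5]1[c:8](=[O:1])[cH:4][c:6](C2CC2)[o:3][cH:7]1`. The step drawn here, read from left to right, is a [4+2] cycloaddition of an alpha-oxoketene with an alkyne to a 4H-pyran-4-one. The product `CO[c:5]1[cH:7][o:3][c:6](C2CC2)[cH:4][c:8]1=[O:1]` has a six-membered ring made of C5, C8, C4, C6, O3 and C7. Two bonds are new on the product side: O3-C7 joins the ketone oxygen of the left side to the hydrogen-bearing alkyne carbon, and C8-C5 joins the ketene carbon to the methoxy-bearing alkyne carbon. No bond is lost outright. O3-C6 drops to a single bond, C4-C8 drops to a single bond, and C6-C4 rises to a double bond. The triple bond C7-C5 becomes a double bond in the ring. C8 ends up as the ring's ketone carbon. Reaction energies are differences between the separate, relaxed molecules of the two sides; one set of geometries, optimised at B3LYP-D3(BJ)/def2-SVP, serves both levels; electronic energies in the gas phase are used throughout. From B3LYP-D3(BJ)/def2-SVP to B3LYP-D3(BJ)/def2-TZVP this step's reaction energy goes from -65.0 kcal/mol to -57.3 kcal/mol: a shift of +7.7 kcal/mol. For this class (277 counted steps), the median shift is +7.7 kcal/mol, with eight of ten between +7.0 kcal/mol and +8.8 kcal/mol; among those counted, this step lies inside that span. For a further step in this class, the reaction energy at B3LYP-D3(BJ)/def2-TZVP is estimated as the one at B3LYP-D3(BJ)/def2-SVP plus 7.7 kcal/mol; the margin is 1.1 kcal/mol, that span's farthest reach from its median; the margin is on the shift between the two levels alone, not on how accurate either level is. On this step -65.0 kcal/mol plus 7.7 kcal/mol gives -57.3 kcal/mol, which is the value computed at B3LYP-D3(BJ)/def2-TZVP to the tenth.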